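The bonds to be made and broken stand in the labels of `[H]/[N:6]=[CH:3]/N.N[CH2:9][CH2:5]N>>N[CH2:3][NH2:6].N/[CH:9]=[CH:5]/N`: C3-H5 and N6-H9 form, and C5-H5 and C9-H9 break. The steps of one class all share one pattern of changing bonds between the same elements; in this step a carbon-hydrogen bond forms, a hydrogen-nitrogen bond forms, two carbon-hydrogen bonds break, a carbon-carbon single bond becomes a double bond and a carbon-nitrogen double bond becomes a single bond; the members are steps that start from two molecules, taken from a public data set and computed anew. Membership goes by the changing bonds and by which of them share an atom, not by what else the molecules bear; the largest member has 9 non-hydrogen atoms.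

What are the two molecules? One is formamidine, `[H]/[N:6]=[CH:3]/N`: C3 is double-bonded to N6 and bears one hydrogen and an amino group, and N6 bears one hydrogen. The other is ethylenediamine, `N[CH2:9][CH2:5]N`: C9 and C5 are joined by a single bond, and each of these carbons bears an amino group and two hydrogens, with H9 among those on C9 and H5 among those on C5.

What links the two molecules at the saddle point? There the reacting atoms C3, N6, H9, C9, C5 and H5 form a ring of six atoms. The two hydrogens are all that passes from one molecule to the other.

What is new in the products? C3-N6 drops to a single bond, and C9-C5 rises to a double bond. Methanediamine, `N[CH2:3][NH2:6]`, has C3 bearing two hydrogens and two nitrogens, with N6 now an amino group. The other product, `N/[CH:9]=[CH:5]/N`, is a diaminoethene: C9 and C5 each bear one hydrogen and one amino group, drawn on opposite sides of the double bond.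

Counted from the separated molecules: electronic energies, gas phase, geometries from B3LYP-D3(BJ)/def2-SVP throughout. -5.5 kcal/mol: by so much this step's barrier moves from B3LYP/def2-SVP, 53.4 kcal/mol, to B3LYP-D3(BJ)/def2-SVP, 47.9 kcal/mol. Among the 54 steps of its class computed alike the median move is -5.8 kcal/mol; between -6.6 kcal/mol and -4.8 kcal/mol lie eight of ten: this step lies inside that span. For a next step of this class computed alike, add the class's median to its barrier at B3LYP/def2-SVP and allow 1.0 kcal/mol either way for the barrier at B3LYP-D3(BJ)/def2-SVP: it held in eight of ten or more of these steps. This step's own barriers, 53.4 kcal/mol at B3LYP/def2-SVP and 47.9 kcal/mol at B3LYP-D3(BJ)/def2-SVP, differ by 5.5 kcal/mol; the class's median added gives a sum of 47.6 kcal/mol, 0.3 kcal/mol away: within the allowance. This step is one of the 54 steps counted.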